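I start with what is drawn. The reactant is `CC(C)(C)/[CH:2]=[CH:7]\[CH2:8][O:5][CH:1]=[CH2:9]`. C2 carries a tert-butyl group and is doubly bonded to C7, with a cis arrangement about that bond. C7 is joined to the methylene C8, and C8 hangs on O5. On the other side of O5 sits a vinyl group, C1 and the terminal C9. Six atoms in a row, so the ends can meet. C9-C2 forms. O5-C8 breaks. C1-O5 rises to a double bond, and so does C8-C7. C9-C1 drops to a single bond, C7-C2 likewise. The product is the aldehyde `[CH2:8]=[CH:7][C@@H:2]([CH2:9][CH:1]=[O:5])C(C)(C)C`, with a stereocentre at C2 and a terminal vinyl group. The reacting atoms form a ring of six atoms at the transition state, a chair.

How high, judged from the structures alone? The forecaster reasoned that the cis alkene would force the tert-butyl group toward an axial place in the chair. It therefore expected a barrier somewhat above that of a plain allyl vinyl ether. For the reaction energy, the forecaster argued that trading an enol ether double bond for a carbonyl should pay strongly. It thought that an unconjugated terminal alkene and the lost lone-pair stabilisation would take back part of the gain.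

Now I need a convention: energies are given in electronic energy at ωB97M-V/def2-TZVP//B3LYP-D3(BJ)/def2-SVP in the gas phase, unless something else is named, and a barrier is counted from the reactant at its lowest located minimum. The calculation finds a barrier in electronic energy above the reactant at its lowest located minimum at ωB97M-V/def2-TZVP//B3LYP-D3(BJ)/def2-SVP in the gas phase that comes to 35.0 kcal/mol. On the height of the saddle point, the blind forecast of 29.0 kcal/mol for the barrier in electronic energy above the reactant at its lowest located minimum at ωB97M-V/def2-TZVP//B3LYP-D3(BJ)/def2-SVP in the gas phase came out 6.0 kcal/mol too low. The blind forecast of -18.0 kcal/mol for the reaction energy in electronic energy between the separate, relaxed molecules of the two sides at ωB97M-V/def2-TZVP//B3LYP-D3(BJ)/def2-SVP in the gas phase came out 0.2 kcal/mol too high, which counts as a hit.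

Next I change the kind of energy, one step at a time. With vibrations at rest included, going from electronic energy to electronic energy with zero-point energy at B3LYP-D3(BJ)/def2-SVP in the gas phase moves the barrier, counted from the reactant at its lowest located minimum, by 0.9 kcal/mol, which counts as about the same. Then the thermal terms: going from electronic energy to enthalpy at B3LYP-D3(BJ)/def2-SVP in the gas phase lowers the barrier, counted from the reactant at its lowest located minimum, by 1.5 kcal/mol. Adding entropy, I get a barrier in free energy (harmonic, 1 atm) above the reactant at its lowest located minimum at ωB97M-V/def2-TZVP//B3LYP-D3(BJ)/def2-SVP in the gas phase that comes to 35.8 kcal/mol. The treatment after Grimme lets each vibration's entropy lie between that of a harmonic oscillator and that of a free rotor, closer to the rotor the softer the vibration, while zero-point energy and enthalpy stay harmonic. Handled that way, the same saddle point has a barrier in free energy (low modes after Grimme, 1 atm) above the reactant at its lowest located minimum at ωB97M-V/def2-TZVP//B3LYP-D3(BJ)/def2-SVP in the gas phase that comes to 35.2 kcal/mol. I switch the standard state and find a barrier in free energy (harmonic, 1 M) above the reactant at its lowest located minimum at ωB97M-V/def2-TZVP//B3LYP-D3(BJ)/def2-SVP in the gas phase that comes to 35.8 kcal/mol.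

One question remains: from where do I count? Following the path back from the saddle point ends in a minimum of its own, and from there the calculation has a barrier in electronic energy above the minimum at the reactant end of the path at ωB97M-V/def2-TZVP//B3LYP-D3(BJ)/def2-SVP in the gas phase that comes to 32.6 kcal/mol.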